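Study note, groups first, read off the drawing `COC[C:9]#[N+:2][N-:5][C:3](C)=[O:6]>>COC[c:9]1[n:2][n:5][c:3](C)[o:6]1`: C9 carries a methoxymethyl group through its methylene carbon, and C3 carries a methyl group and the doubly bonded O6. The step drawn here, read from left to right, is a ring closure of an N-acyl nitrile imine to a 1,3,4-oxadiazole.

Left side: one open-chain molecule, with C9 triple-bonded to N2, N2 formally positive, N5 formally negative, and N5 singly bonded to C3. Right side: one molecule with a five-membered ring of C9, N2, N5, C3 and O6, and no formal charges. The one new bond is C9-O6, and it closes the ring; no link between two atoms is gone. Written with alternating bonds, the ring has C9-N2 double where the left side has it triple. N5-C3 rises to a double bond, and C3-O6 drops to a single bond.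

The geometries come from B3LYP-D3(BJ)/def2-SVP and stay the same at both levels; by reaction energy is meant the difference between the reactant and the product, each at its lowest located minimum; the comparison is of electronic energies in the gas phase. This step's reaction energy reads -31.4 kcal/mol at B3LYP/def2-SVP and -31.6 kcal/mol at B3LYP-D3(BJ)/def2-SVP; the shift is -0.2 kcal/mol. For this class (134 counted steps), the shift has a median of -0.9 kcal/mol, eight of ten from -1.0 kcal/mol to -0.5 kcal/mol; this step is among those counted and lies over that span. On a further step of the class, take 0.9 kcal/mol off its reaction energy at B3LYP/def2-SVP to estimate the one at B3LYP-D3(BJ)/def2-SVP, usually to within 0.4 kcal/mol (how far the span above reaches from its median); that margin is on the change of level alone. This step by the rule: -31.4 kcal/mol less 0.9 kcal/mol comes to -32.3 kcal/mol; at B3LYP-D3(BJ)/def2-SVP the calculation gives -31.6 kcal/mol; the difference, 0.7 kcal/mol, is outside the margin.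

How often such an estimate holds was counted on some computed cases of the class; for further cases it may hold less often.

With the geometries unchanged, a better level, ωB97M-V/def2-TZVP, gives this step a reaction energy of -41.4 kcal/mol.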